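How high is the barrier of the step `CCOC(=O)/[CH:9]=[CH:5]\[CH2:6][O:8][C:3]#[N:7]>>CCOC(=O)[C@H:9]([CH:5]=[CH2:6])[N:7]=[C:3]=[O:8]`, and what becomes of that number when the same structures are taken to other levels of theory?

The bond N7-C9 has to form and the bond O8-C6 has to break. As drawn, from left to right, this step is a [3,3]-sigmatropic rearrangement of an allylic cyanate or thiocyanate to an isocyanate or isothiocyanate.

The structures show what else has to change. In the reactant, O8 is bonded to the methylene carbon C6 and to C3, and C3 is joined to N7 by a triple bond. C9 bears the ester group and is double-bonded to C5. In the product, N7 is bonded to C9, which still bears the ester group. C6-C5 rises to a double bond, and C5-C9 drops to a single bond. C3-O8 rises to a double bond, and N7-C3, a triple bond in the reactant, ends as a double bond.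

At the saddle point, the reacting atoms N7, C3, O8, C6, C5 and C9 form a ring of six atoms. Its shape is s-cis: the oxygen of the non-reacting carbonyl group on C9 lies on the same side of its bond to C9 as the double bond C5-C9. That saddle point and the minima on both sides were optimised at B3LYP-D3(BJ)/def2-SVP in the gas phase, and every other level here is a single point on those geometries.

Two questions are open. What does each other level do to the barrier, set against the geometry's own level? And what number stands at each level?

Energies are given in electronic energy at B3LYP-D3(BJ)/def2-SVP in the gas phase and a barrier is counted from the reactant at its lowest located minimum, unless something else is named.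

The first level to take keeps the functional of the geometry's own level and changes the basis set. Set against B3LYP-D3(BJ)/def2-SVP, B3LYP-D3(BJ)/6-31G(d)//B3LYP-D3(BJ)/def2-SVP lowers the barrier, counted from the reactant at its lowest located minimum, by 1.1 kcal/mol; both barriers are in electronic energy in the gas phase.

The second level keeps the basis set of the first and changes the functional. Set against B3LYP-D3(BJ)/def2-SVP, M06-2X/6-31G(d)//B3LYP-D3(BJ)/def2-SVP raises the barrier, counted from the reactant at its lowest located minimum, by 8.1 kcal/mol; both barriers are in electronic energy in the gas phase.

The third level has a functional and a basis set of its own. Set against B3LYP-D3(BJ)/def2-SVP, ωB97X-D/def2-TZVP//B3LYP-D3(BJ)/def2-SVP raises the barrier, counted from the reactant at its lowest located minimum, by 4.8 kcal/mol; both barriers are in electronic energy in the gas phase.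

What, then, are the barriers themselves? Level after level on the same structures (the saddle point and the minima on both sides, from B3LYP-D3(BJ)/def2-SVP), the barrier in electronic energy above the reactant at its lowest located minimum in the gas phase reads 16.1 kcal/mol at B3LYP-D3(BJ)/def2-SVP, 15.0 kcal/mol at B3LYP-D3(BJ)/6-31G(d), 24.2 kcal/mol at M06-2X/6-31G(d) and 20.9 kcal/mol at ωB97X-D/def2-TZVP.

There remains the energy of the whole step, from `CCOC(=O)/C=C\COC#N` to `C=C[C@H](N=C=O)C(=O)OCC`. What does each of the four levels give for it? The calculation assigns the step a -28.6 kcal/mol reaction energy at B3LYP-D3(BJ)/def2-SVP in the gas phase, in electronic energy, between the reactant and the product, each at its lowest located minimum. Next comes a -25.4 kcal/mol reaction energy at B3LYP-D3(BJ)/6-31G(d)//B3LYP-D3(BJ)/def2-SVP in the gas phase, in electronic energy, between the reactant and the product, each at its lowest located minimum. The second single point gives a -24.0 kcal/mol reaction energy at M06-2X/6-31G(d)//B3LYP-D3(BJ)/def2-SVP in the gas phase, in electronic energy, between the reactant and the product, each at its lowest located minimum. The third single point gives a -28.7 kcal/mol reaction energy at ωB97X-D/def2-TZVP//B3LYP-D3(BJ)/def2-SVP in the gas phase, in electronic energy, between the reactant and the product, each at its lowest located minimum.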